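The case is the addition of `CC(C)=[N+]=[N-]` to `C/C=C/C`, which gives the five-membered ring `C[C@@H]1[C@@H](C)N=NC1(C)C`; with the reacting atoms labelled it is written `C[C:9](C)=[N+:7]=[N-:3].C/[CH:6]=[CH:8]/C>>C[C:9]1(C)[N:7]=[N:3][C@H:8](C)[C@H:6]1C`. The drawn structures already tell a good deal. In the first partner, C9 carries two methyl groups and is doubly bonded to N7, which bears the formal positive charge. N7 is in turn doubly bonded to the terminal N3, which bears the formal negative charge and has no substituent at all. In the second partner, C6 and C8 are the two carbons of a trans double bond, and each of them carries one methyl group and one hydrogen. The alkene is therefore the same at both ends, while the three-atom partner is not: one of its termini is a carbon with two methyl groups, the other a bare nitrogen.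

Two bonds form, C9-C6 and N3-C8. In the drawing, C9-N7 drops to a single bond, and C6-C8 drops to a single bond as well. The nitrogen-nitrogen link is drawn double on both sides of the arrow. The reacting atoms C9, N7, N3, C8 and C6 make up a ring of five atoms at the transition state.

What the drawing leaves open can be put as questions. Do the carbon-carbon and the nitrogen-carbon bond close one after the other, or side by side? Where along the bond changes does the transition state lie? How high is the barrier?

Two conventions are needed for what comes next. Throughout, by bond order is meant the Wiberg bond order in the IAO basis, by charge the IAO charge. As for the energies, energies are given in electronic energy at B3LYP-D3(BJ)/def2-SVP in the gas phase, unless something else is named, and a barrier is counted from the complex of the two partners.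

The path is taken from the reactant end. The things to look at in the molecule are the two gaps between the partners, from C9 to C6 and from N3 to C8, each with its bond order. In the calculation, at 23% of the stretch of the path in which the bonds change the electronic energy at B3LYP-D3(BJ)/def2-SVP in the gas phase is 14.6 kcal/mol above the complex of the two partners, with C9-C6 at 2.46 Å (bond order 0.17), N3-C8 at 2.39 Å (0.16).

The next matter is the position of the saddle point on this scale: the transition state comes at 38% of the stretch of the path in which the bonds change. On the same criterion, judged by how far the bond changes have come, the transition state is early. Its height is a barrier of 17.0 kcal/mol in electronic energy above the complex of the two partners at B3LYP-D3(BJ)/def2-SVP in the gas phase. A single-point energy on the same geometry yields a barrier of 18.9 kcal/mol in electronic energy above the complex of the two partners at ωB97M-V/def2-TZVP//B3LYP-D3(BJ)/def2-SVP in the gas phase.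

The question of sequence has two parts, the state of affairs at the saddle point and the course over the whole stretch. At the saddle point, C9-C6 and N3-C8 are about equally far along at the transition state. Over the whole stretch, along the path C9-C6 and N3-C8 change together.

What remains is the product end, where the same two distances are to be read again as the bonds of a closed ring, beside the energy found there. Close to the end, at 99% of the stretch of the path in which the bonds change the electronic energy at B3LYP-D3(BJ)/def2-SVP in the gas phase is 22.7 kcal/mol below the complex of the two partners, with C9-C6 at 1.65 Å (bond order 0.93), N3-C8 at 1.62 Å (0.90).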